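`CC(=O)[CH:7]=[N+:3]=[N-:6].c1coc([C:5]#[CH:8])n1`

Let us put a ring of five atoms on the board, C7, N3, N6, C8 and C5, and write beside it the reaction in which its bonds change: `CC(=O)[CH:7]=[N+:3]=[N-:6].c1coc([C:5]#[CH:8])n1>>CC(=O)[C@H:7]1[N:3]=[N:6][CH:8]=[C:5]1c1ncco1`. The step drawn here, read from left to right, is a 1,3-dipolar cycloaddition of a diazo compound to an alkyne.

We read the left side. In `CC(=O)[CH:7]=[N+:3]=[N-:6]`, C7 carries one hydrogen and the carbonyl group and is joined to N3, the middle nitrogen, and N6 is the terminal nitrogen. The formal charges stand on N3 and N6. In `c1coc([C:5]#[CH:8])n1`, C5 and C8 are the two carbons of the triple bond: C8 carries a hydrogen, and C5 carries the five-membered ring with its oxygen and nitrogen.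

Now we go round the ring on the right side: C7 is bonded to N3, N3 to N6, N6 to C8, C8 to C5, and C5 back to C7. Two bonds form, C7-C5 and N6-C8. C7-N3 drops to a single bond. C5-C8 is drawn triple on the left and double on the right. The transition state is s-trans: the oxygen of the carbonyl group on C7 lies on the side of its bond to C7 away from the double bond C7-N3.

We fix what our numbers mean. Energies are given in electronic energy at B3LYP-D3(BJ)/def2-SVP in the gas phase, unless something else is named, and a barrier is counted from the complex of the two partners. Charges are IAO charges and bond orders are Wiberg bond orders in the IAO basis.

The path runs in one stage. We walk along the path from the reactant end. The pairs to watch are C7 with C5 and N6 with C8: 1% of the way along the stretch of the path in which the bonds change the electronic energy at B3LYP-D3(BJ)/def2-SVP in the gas phase lies 11.9 kcal/mol above the complex of the two partners; C7-C5 measures 2.62 Å (bond order 0.06), N6-C8 measures 2.56 Å (0.06).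

How high does the path go? The calculation finds a barrier of 20.8 kcal/mol in electronic energy above the complex of the two partners at B3LYP-D3(BJ)/def2-SVP in the gas phase. Right beside it stands a barrier of 22.5 kcal/mol in electronic energy above the complex of the two partners at ωB97M-V/def2-TZVP//B3LYP-D3(BJ)/def2-SVP in the gas phase.

Where on the stretch is that summit? The transition state lies at 35% of the stretch of the path in which the bonds change.

How far have the two forming bonds come at that transition state? The two forming bonds have made 28% of their change in bond order at the transition state, on average: by that measure (under 40% early, over 60% late) it is early; where it lies on the way, in per cent of the stretch, is another measure.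

And what separates C7 from C5 and N6 from C8 there? 35% of the way along the stretch of the path in which the bonds change the electronic energy at B3LYP-D3(BJ)/def2-SVP in the gas phase lies 20.8 kcal/mol above the complex of the two partners; C7-C5 measures 2.23 Å (bond order 0.30), N6-C8 measures 2.22 Å (0.31).

We turn to C7-C5 and N6-C8 once more, near the close of the stretch: 96% of the way along that stretch the energy lies at -29.8 kcal/mol; C7-C5 measures 1.55 Å (bond order 0.96), N6-C8 measures 1.55 Å (1.03).

At 96% of that stretch the path is not yet at its end: the energy there lies 12.9 kcal/mol above the minimum at the product end of the path. In the calculation, the step carries a -42.7 kcal/mol reaction energy in electronic energy between the minima at the two ends of the path at B3LYP-D3(BJ)/def2-SVP in the gas phase.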